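What has to change, bond by bond? In `Clc1ccccc1/[CH:3]=[CH:1]\[O:8][CH2:9][CH:7]=[CH2:2]` a new bond C3-C2 forms and the bond O8-C9 breaks. Along the chain between them, C1-O8 rises to a double bond, C9-C7 rises to a double bond, C3-C1 drops to a single bond, and C7-C2 drops to a single bond. The outcome is the aldehyde `Clc1ccccc1[C@H:3]([CH2:2][CH:7]=[CH2:9])[CH:1]=[O:8]`. The reacting atoms form a ring of six atoms at the transition state, in a chair shape.

How high is the saddle point, and in which kind of energy is that height quoted? A convention has to be fixed before any answer: the level is ωB97M-V/def2-TZVP//B3LYP-D3(BJ)/def2-SVP in the gas phase and the energies are given in electronic energy, unless something else is named; a barrier is counted from the reactant at its lowest located minimum. With that settled, the calculation gives a 29.9 kcal/mol barrier in electronic energy above the reactant at its lowest located minimum at ωB97M-V/def2-TZVP//B3LYP-D3(BJ)/def2-SVP in the gas phase.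

What does the vibrating molecule add? Zero-point energy is the vibrational energy that a molecule keeps even in its lowest vibrational state. Including it yields a 28.6 kcal/mol barrier in electronic energy with zero-point energy above the reactant at its lowest located minimum at ωB97M-V/def2-TZVP//B3LYP-D3(BJ)/def2-SVP in the gas phase. What happens with thermal terms? The next kind is a 28.0 kcal/mol barrier in enthalpy above the reactant at its lowest located minimum at ωB97M-V/def2-TZVP//B3LYP-D3(BJ)/def2-SVP in the gas phase. And the free energy? The harmonic treatment leads to a 30.9 kcal/mol barrier in free energy (harmonic, 1 atm) above the reactant at its lowest located minimum at ωB97M-V/def2-TZVP//B3LYP-D3(BJ)/def2-SVP in the gas phase. Does the handling of the low modes matter? Treated after Grimme, the same saddle point has a 29.9 kcal/mol barrier in free energy (low modes after Grimme, 1 atm) above the reactant at its lowest located minimum at ωB97M-V/def2-TZVP//B3LYP-D3(BJ)/def2-SVP in the gas phase. Does the standard state matter? With the other standard state the computed value is a 29.9 kcal/mol barrier in free energy (low modes after Grimme, 1 M) above the reactant at its lowest located minimum at ωB97M-V/def2-TZVP//B3LYP-D3(BJ)/def2-SVP in the gas phase.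

What do other levels make of the same geometries? Set side by side, the barrier in electronic energy above the reactant at its lowest located minimum in the gas phase, always with the saddle point and the minima on both sides as optimised at B3LYP-D3(BJ)/def2-SVP, comes to 23.8 kcal/mol at B3LYP-D3(BJ)/def2-SVP, 29.8 kcal/mol at M06-2X/6-311+G(d,p), 30.6 kcal/mol at M06-2X/6-31G(d), 31.0 kcal/mol at M06-2X/def2-TZVP and 29.9 kcal/mol at ωB97M-V/def2-TZVP. How does each stand against the level of the geometry itself? For one basis set, in electronic energy in the gas phase, the change from B3LYP-D3(BJ)/def2-SVP to M06-2X/6-311+G(d,p)//B3LYP-D3(BJ)/def2-SVP raises the barrier, counted from the reactant at its lowest located minimum, by 6.0 kcal/mol. For another, in electronic energy in the gas phase, the change from B3LYP-D3(BJ)/def2-SVP to M06-2X/6-31G(d)//B3LYP-D3(BJ)/def2-SVP raises the barrier, counted from the reactant at its lowest located minimum, by 6.8 kcal/mol. For the third, in electronic energy in the gas phase, the change from B3LYP-D3(BJ)/def2-SVP to M06-2X/def2-TZVP//B3LYP-D3(BJ)/def2-SVP raises the barrier, counted from the reactant at its lowest located minimum, by 7.2 kcal/mol.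

What does a surrounding medium do? For one model of toluene, going from the gas phase to a conductor-like polarizable continuum model of toluene at B3LYP-D3(BJ)/def2-SVP, in electronic energy, moves the barrier, counted from the reactant at its lowest located minimum, by 0.1 kcal/mol, which counts as about the same. For the other, going from the gas phase to the SMD (solvation model based on density) continuum model of toluene at B3LYP-D3(BJ)/def2-SVP, in electronic energy, moves the barrier, counted from the reactant at its lowest located minimum, by 0.5 kcal/mol, which counts as about the same. Turning to acetonitrile, going from the gas phase to a conductor-like polarizable continuum model of acetonitrile at B3LYP-D3(BJ)/def2-SVP, in electronic energy, moves the barrier, counted from the reactant at its lowest located minimum, by 0.2 kcal/mol, which counts as about the same. Finally, going from the gas phase to the SMD (solvation model based on density) continuum model of acetonitrile at B3LYP-D3(BJ)/def2-SVP, in electronic energy, moves the barrier, counted from the reactant at its lowest located minimum, by 0.7 kcal/mol, which counts as about the same.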